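Student: How much does the barrier for losing sulfur dioxide from this ring depend on the level of theory?

Tutor: Let's start with the drawing and see what each reacting atom carries: `C[Si](C)(C)O[C:6]1=[C:8](C)[CH2:2][S:3](=O)(=O)[CH2:5]1>>C[Si](C)(C)O[C:6]([C:8](C)=[CH2:2])=[CH2:5].O=[S:3]=O`. On the left is a five-membered ring. S3 carries two oxygens and sits between the methylene carbons C2 and C5. C6 bears the trimethylsilyloxy group, C8 bears a methyl group, and the ring's double bond joins C6 and C8.

Now compare the right side. The sulfur has left with its two oxygens, and the four carbons C5, C6, C8 and C2 remain as an open chain, with both groups still in place. Two bonds break, C5-S3 and C2-S3. C5-C6 rises to a double bond, C8-C2 rises to a double bond, and C6-C8 drops to a single bond. The step drawn here, read from left to right, is a cheletropic loss of sulfur dioxide from a 3-sulfolene to a diene.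

The saddle point and the minima on both sides were optimised at B3LYP-D3(BJ)/def2-SVP. The levels PBE0-D3(BJ)/def2-TZVP and ωB97X-D/6-311+G(d,p) are single points on those geometries. That leaves three questions for us. Which way does the barrier shift at each of the other levels, and by how much? How high is the barrier at each level? And what is the reaction energy at each one?

We need one convention for the energies: unless something else is named, an energy here is an electronic energy at B3LYP-D3(BJ)/def2-SVP in the gas phase, and a barrier is counted from the reactant at its lowest located minimum.

Let's take the shifts in turn. Set against B3LYP-D3(BJ)/def2-SVP, PBE0-D3(BJ)/def2-TZVP//B3LYP-D3(BJ)/def2-SVP raises the barrier, counted from the reactant at its lowest located minimum, by 11.8 kcal/mol, both in electronic energy in the gas phase. Now for the remaining level: set against B3LYP-D3(BJ)/def2-SVP, ωB97X-D/6-311+G(d,p)//B3LYP-D3(BJ)/def2-SVP raises the barrier, counted from the reactant at its lowest located minimum, by 8.9 kcal/mol, both in electronic energy in the gas phase.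

With the shifts in hand, we can turn to the barriers themselves. With the saddle point and the minima on both sides kept as optimised at B3LYP-D3(BJ)/def2-SVP, the barrier in electronic energy above the reactant at its lowest located minimum in the gas phase comes to 19.1 kcal/mol at B3LYP-D3(BJ)/def2-SVP, 30.9 kcal/mol at PBE0-D3(BJ)/def2-TZVP and 28.0 kcal/mol at ωB97X-D/6-311+G(d,p).

The last question concerns the two sides of the reaction, with `CC1=C(O[Si](C)(C)C)CS(=O)(=O)C1` on one side and the diene `C=C(C)C(=C)O[Si](C)(C)C` plus sulfur dioxide `O=S=O` on the other. Taking the levels in the same order, the calculation starts with a 9.9 kcal/mol reaction energy in electronic energy between the separate, relaxed molecules of the two sides at B3LYP-D3(BJ)/def2-SVP in the gas phase. Next comes a 26.4 kcal/mol reaction energy in electronic energy between the separate, relaxed molecules of the two sides at PBE0-D3(BJ)/def2-TZVP//B3LYP-D3(BJ)/def2-SVP in the gas phase. The list closes with a 13.6 kcal/mol reaction energy in electronic energy between the separate, relaxed molecules of the two sides at ωB97X-D/6-311+G(d,p)//B3LYP-D3(BJ)/def2-SVP in the gas phase.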